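`COC(=O)[N:2]=[N+:7]=[N-:6].CN(C)C(=O)[CH:9]=[CH2:1]`

Two bonds have to be made, N2-C1 and N6-C9, and a sceptic wants the drawing in view before granting even that: `COC(=O)[N:2]=[N+:7]=[N-:6].CN(C)C(=O)[CH:9]=[CH2:1]>>COC(=O)[N:2]1[N:7]=[N:6][C@H:9](C(=O)N(C)C)[CH2:1]1`. The step drawn here, read from left to right, is a 1,3-dipolar cycloaddition of an azide to an alkene. Check the atoms one by one. In the azide `COC(=O)[N:2]=[N+:7]=[N-:6]` the chain runs N2, N7, N6, with the ester group on N2 and N6 at the free terminus. In the alkene `[CH2:1]=[CH:9]C(=O)N(C)C` the double bond joins C1 and C9; C9 carries the dimethylamide group and C1 is a methylene end. The atoms N2 and N6 are the two ends of the azide chain, C1 and C9 the two ends of the alkene double bond, and N7 sits in the middle and takes no new partner. N2 goes to the methylene end, N6 goes to the carbon that bears the dimethylamide group, and the drawn product `COC(=O)[N:2]1[CH2:1][C@@H:9](C(=O)N(C)C)[N:6]=[N:7]1` holds a ring of five atoms: N2, N7, N6, C9, C1. Nothing joined on the left is parted on the right, so the drawing breaks no bond outright. N2-N7 drops to a single bond, and C1-C9 drops to a single bond.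

A sceptic asks for the terms of every number. Energies are given in electronic energy at B3LYP-D3(BJ)/def2-SVP in the gas phase and a barrier is counted from the complex of the two partners, unless something else is named. By bond order is meant the Wiberg bond order in the IAO basis, by charge the IAO charge.

Take the pairs N2 and C1, N6 and C9: how far apart do they stand at the point to inspect now? 3% into the stretch of the path in which the bonds change, the electronic energy at B3LYP-D3(BJ)/def2-SVP in the gas phase stands at 13.9 kcal/mol above the complex of the two partners; N2-C1 is 2.48 Å long (bond order 0.07), N6-C9 is 2.77 Å long (0.04).

Where along the path does the transition state lie? The transition state is reached at 45% of the stretch of the path in which the bonds change. And how high is it? The climb to it comes out as a 21.4 kcal/mol barrier at B3LYP-D3(BJ)/def2-SVP in the gas phase, in electronic energy, above the complex of the two partners. Beside it stands a 25.5 kcal/mol barrier at ωB97M-V/def2-TZVP//B3LYP-D3(BJ)/def2-SVP in the gas phase, in electronic energy, above the complex of the two partners.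

Is that position early or late by the bond orders? At the transition state the two forming bonds stand, on average, at 33% of their change in bond order; under 40% counts as early and over 60% as late, so it is early; the per cent of the stretch measures something else, the place on the way. Along the path the bonds change in one stage. At the transition state the reacting atoms form a ring of five atoms, and the shape is s-cis: the carbonyl group on C9 has its oxygen on the same side of its bond to C9 as the double bond C1-C9.

Look again at N2-C1 and N6-C9: how long are they at the next point worth checking? 49% into the stretch of the path in which the bonds change, the electronic energy at B3LYP-D3(BJ)/def2-SVP in the gas phase stands at 21.2 kcal/mol above the complex of the two partners; N2-C1 is 2.06 Å long (bond order 0.38), N6-C9 is 2.21 Å long (0.35).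

Yet the point at 49% of that stretch is not the path's end: its energy stands 40.0 kcal/mol above the minimum at the product end of the path. The calculation gives a -18.8 kcal/mol reaction energy at B3LYP-D3(BJ)/def2-SVP in the gas phase, in electronic energy, between the minima at the two ends of the path.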